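`C[N-:1][N+:6]#[C:5]C(F)(F)F.C=CC[CH:2]=[CH2:7]`

Two bonds have to be made: C5-C2 forms between the carbon end of the dipole and the inner carbon of one vinyl group, and N1-C7 forms between the anionic nitrogen and the methylene end of that same vinyl group. None of the drawn bonds breaks outright. The whole change is `C[N-:1][N+:6]#[C:5]C(F)(F)F.C=CC[CH:2]=[CH2:7]>>C=CC[C@@H:2]1[C:5](C(F)(F)F)=[N:6][N:1](C)[CH2:7]1`. In the reactant `C[N-:1][N+:6]#[C:5]C(F)(F)F` the three reacting atoms stand in a row: N1 carries a methyl group and the negative formal charge, N6 carries the positive formal charge, and C5 carries the trifluoromethyl group. In `C=CC[CH:2]=[CH2:7]` two vinyl groups are joined through one methylene group, and only the pair C2 and C7 takes part; the other vinyl group appears unchanged in the product as part of an allyl side chain on C2. As drawn, C5-N6 drops to a double bond and C2-C7 drops to a single bond. The product `C=CC[C@H:2]1[CH2:7][N:1](C)[N:6]=[C:5]1C(F)(F)F` holds a ring of five atoms, in which C2 has become a stereocentre, N1 keeps its methyl group and C5 keeps its trifluoromethyl group. At the transition state the reacting atoms N1, N6, C5, C2 and C7 likewise form a ring of five atoms.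

Several things are open. Does the path hold an intermediate? Where on it does the transition state lie, and how high? How far has each of the two new bonds come at a given point? Two conventions are needed for the answers: the charges are IAO charges and the bond orders are of Wiberg's kind, in the IAO basis; and energies are given in electronic energy at B3LYP-D3(BJ)/def2-SVP in the gas phase, unless something else is named, and a barrier is counted from the complex of the two partners.

As to the form of the path, the path has a single stage. The place to look near the reactant end is the pair of gaps between the ends of the dipole and the two vinyl carbons: at 3% of the stretch of the path in which the bonds change the electronic energy at B3LYP-D3(BJ)/def2-SVP in the gas phase is 5.4 kcal/mol above the complex of the two partners, with C5-C2 at 2.71 Å (bond order 0.06), N1-C7 at 2.78 Å (0.05).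

The next thing to look for is the top of the profile. In the calculation the transition state lies at 35% of the stretch of the path in which the bonds change, and judged by how far the bond changes have come, the transition state is early. The climb to it is a barrier in electronic energy above the complex of the two partners at B3LYP-D3(BJ)/def2-SVP in the gas phase that comes to 8.5 kcal/mol. A single-point energy on the same geometry yields a barrier in electronic energy above the complex of the two partners at ωB97M-V/def2-TZVP//B3LYP-D3(BJ)/def2-SVP in the gas phase that comes to 11.3 kcal/mol.

Beyond the top, each new bond can be followed by the place of its own midpoint. The computed bond orders show that C5-C2 reaches half of its change at 53% of the stretch of the path in which the bonds change, and that N1-C7 reaches half of its change at 57% of that stretch.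

What remains is to look at the same two contacts on the product side of these midpoints, where the ring is closing: at 74% of the stretch of the path in which the bonds change the electronic energy at B3LYP-D3(BJ)/def2-SVP in the gas phase is 14.4 kcal/mol below the complex of the two partners, with C5-C2 at 1.85 Å (bond order 0.80), N1-C7 at 1.96 Å (0.71).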